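Question: how does the cyano group of `C/[C:4]([CH2:9][C:5]#N)=[N:7]\O` travel from carbon to nitrogen to give `C=C(C)N(O)C#N`, and how high is the climb?

Start from what is drawn. C4 carries a methyl group, a double bond to N7 and a single bond to the methylene carbon C9. N7 bears a hydroxy group. C9 holds the cyano carbon C5, whose triple bond to its own nitrogen stays as drawn on both sides. In the product the cyano group sits on N7, and C9 is a terminal methylene end. The labelled reaction is `C/[C:4](=[N:7]\O)[CH2:9][C:5]#N>>C[C:4]([N:7](O)[C:5]#N)=[CH2:9]`. One bond forms, N7-C5. One bond breaks, C9-C5. C9-C4 rises to a double bond. C4-N7 drops to a single bond. The reacting atoms C9, C4, N7 and C5 make a ring of four atoms at the transition state, and nothing outside the molecule takes part.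

From the structures alone a forecaster expected a single continuous passage over one transition state. The forecaster reasoned that the cyano carbon could take density from both termini at once. It reasoned that swapping a carbon-carbon bond for a carbon-nitrogen bond should cost energy, and that trading the oxime double bond for an alkene should cost energy too. An energy-consuming step should push the transition state toward the product side, the forecaster argued. The forecaster pictured the four-membered arrangement with a partly detached cyano fragment, and it expected this arrangement to sit high in energy. The forecaster thought that the cleavage at C9 would run ahead, and that the new bond to N7 would form in the later part of the passage.

Now the path itself, from the reactant end. Two conventions come in here: the bond orders are of Wiberg's kind, in the IAO basis and the charges are IAO charges, and the level is B3LYP-D3(BJ)/def2-SVP in the gas phase and the energies are given in electronic energy, unless something else is named; a barrier is counted from the minimum at the reactant end of the path.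

The place to look at the start is the cyano carbon and its two neighbours, C9 and N7: 2% into the stretch of the path in which the bonds change, the electronic energy at B3LYP-D3(BJ)/def2-SVP in the gas phase stands at 28.0 kcal/mol above the minimum at the reactant end of the path; N7-C5 is 2.09 Å long (bond order 0.10), C9-C5 is 1.50 Å long (1.02).

Where along the stretch does each of the two bonds reach the middle of its change? N7-C5 reaches half of its change at 48% of the stretch of the path in which the bonds change. C9-C5 reaches half of its change at 69% of that stretch. On the sequence, the blind forecast that C9-C5 would change before N7-C5 along the path is one that the numbers lean against: they put N7-C5 ahead, though not by enough on every measure for a firm call.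

Next comes the top of the profile. The transition state lies at 71% of the stretch of the path in which the bonds change. Regarding its position, the blind forecast that the transition state would be late holds: judged by how far the bond changes have come, the transition state is late.

The height of the climb comes out as a barrier of 68.9 kcal/mol in electronic energy above the minimum at the reactant end of the path at B3LYP-D3(BJ)/def2-SVP in the gas phase. A second level on the same geometry yields a barrier of 73.5 kcal/mol in electronic energy above the minimum at the reactant end of the path at ωB97M-V/def2-TZVP//B3LYP-D3(BJ)/def2-SVP in the gas phase. The blind forecast of 42.0 kcal/mol for the barrier in electronic energy above the minimum at the reactant end of the path at B3LYP-D3(BJ)/def2-SVP in the gas phase came out 26.9 kcal/mol too low.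

As to the number of stages, the blind forecast that the path would run in one stage holds: the path runs in one stage.

What remains is to see where C5 stands once it has settled on N7, at the end of the stretch: 100% into the stretch of the path in which the bonds change, the electronic energy at B3LYP-D3(BJ)/def2-SVP in the gas phase stands at 47.4 kcal/mol above the minimum at the reactant end of the path; N7-C5 is 1.36 Å long (bond order 1.11), C9-C5 is 2.30 Å long (0.07).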